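`[N-:4]=[N+:7]=[O:2].C[Si](C)(C)O[CH:5]=[CH2:3]>>C[Si](C)(C)O[C@@H:5]1[O:2][N:7]=[N:4][CH2:3]1`

`[N-:4]=[N+:7]=[O:2].C1CC1[CH:5]=[CH2:3]>>C1CC1[C@@H:5]1[O:2][N:7]=[N:4][CH2:3]1`

The two reactions shown share their class: either one, taken from left to right as drawn, is a 1,3-dipolar cycloaddition of nitrous oxide to an alkene.

In both the trimethylsiloxy member and the cyclopropyl member, the left-hand side holds nitrous oxide, a chain running N4, N7, O2, and an alkene whose double bond joins C5 to C3. Each right-hand side is one molecule, built around a ring of five atoms in the order C5, O2, N7, N4, C3. Two bonds stand in that ring that the left-hand side does not have: O2-C5 forms, and N4-C3 forms. C5-C3 drops to a single bond. O2-N7 drops to a single bond as well. No pair of atoms bonded on the left-hand side is parted on the right-hand side: what is gone in each of these two links is the second bond.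

The one group that is changed stands on C5, on both sides of each reaction, and C5 is an atom whose bonds change. In the trimethylsiloxy member, the trimethylsiloxy group is bonded to C5 through its oxygen, with the silicon and its three methyl groups further off. In the cyclopropyl member, the cyclopropyl group is bonded to C5 through one carbon of its three-membered ring. C3 lies next to the group-bearing atom in both members, and on the right-hand side O2 does too.

Lower means further towards the negative; at 1.0 kcal/mol or less apart, two reaction energies are too close to call; the four reaction energies are computed at B3LYP-D3(BJ)/def2-SVP for the gas phase; reactants and products keep the structures optimised at B3LYP-D3(BJ)/def2-SVP, where their harmonic frequencies are computed as well; right-hand side less left-hand side, taken between the separate, relaxed molecules of the two sides: that is either member's reaction energy; a molecule's zero-point-corrected energy takes in, beside the electronic energy, the energy that its harmonic vibrations keep at absolute zero.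

In electronic energy, -12.5 kcal/mol is computed as the reaction energy of the trimethylsiloxy member, -8.5 kcal/mol as that of the cyclopropyl member; the two differ by 4.0 kcal/mol, with the trimethylsiloxy member the lower.

For the reaction energy in the zero-point-corrected energy the calculation returns -9.3 kcal/mol for the trimethylsiloxy member and -5.1 kcal/mol for the cyclopropyl member, so that the trimethylsiloxy member lies 4.2 kcal/mol lower.

The difference, the cyclopropyl member's reaction energy less the trimethylsiloxy member's, is what a formal exchange would cost or give: the cyclopropyl member's reaction forwards together with the trimethylsiloxy member's backwards.

Between electronic energy and the zero-point-corrected energy the shifts in reaction energy are +3.2 kcal/mol for the trimethylsiloxy member, +3.4 kcal/mol for the cyclopropyl member; with its sign, the difference is +4.0 kcal/mol before and +4.2 kcal/mol after the change, 0.2 kcal/mol apart.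

For 242 counted pairs from 211 reactions of the class, a reaction energy shifts by 3.2 kcal/mol in the median, a difference by 0.2 kcal/mol (sizes only); eight in ten differences change by 0.3 kcal/mol at most; of 177 pairs with a lower member in electronic energy, that member is still the lower in the zero-point-corrected energy in 172, the other one in none, and the call is too close in 5; this pair was itself counted for the class.

In the case of one more pair from this class, estimate the difference in the zero-point-corrected energy by the one in electronic energy; eight times out of ten the two lie within 0.3 kcal/mol; the lower member stays the lower in 172 of 177 pairs that can be ranked; one reaction energy alone shifts by 3.2 kcal/mol in the median, at least double the 0.2 kcal/mol of a difference; the counts compare one setting with the other and give no verdict on the harmonic treatment.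

This pair's own difference changes by 0.2 kcal/mol between the two settings, within the rule's 0.3 kcal/mol; and the trimethylsiloxy member keeps the lower reaction energy from electronic energy to the zero-point-corrected energy.

How often such an estimate holds was counted on some computed cases of the class; for further cases it may hold less often.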